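The reacting atoms of `O=[C:6]=[CH2:4].O=[C:9]=[CH2:7]>>O=[C:6]1[CH2:4][C:9](=O)[CH2:7]1` carry two kinds of group: C4 and C7 are methylene ends with two hydrogens each, and C6 and C9 each bear one doubly bonded oxygen. As drawn, from left to right, this step is a [2+2] cycloaddition of two ketenes to a cyclobutane-1,3-dione. On the left stand two molecules of ketene, `O=[C:6]=[CH2:4]` and `O=[C:9]=[CH2:7]`, the same compound under different labels; each is a methylene carbon doubly bonded to a carbon that is itself doubly bonded to oxygen. On the right stands one molecule, `O=[C:6]1[CH2:4][C:9](=O)[CH2:7]1`, a four-membered ring of carbons in which methylene and carbonyl groups alternate. Two bonds form: C4-C9 joins the methylene end of one ketene to the central carbon of the other, and C6-C7 closes the ring by the reverse connection. C4-C6 drops to a single bond, and C7-C9 drops to a single bond. Each reaction energy is taken between the separate, relaxed molecules of the two sides; both levels are run on one set of geometries, from B3LYP-D3(BJ)/def2-SVP; the energies are electronic, in the gas phase. This step's reaction energy reads -20.8 kcal/mol at B3LYP/def2-SVP and -24.3 kcal/mol at B3LYP-D3(BJ)/def2-SVP: a shift of -3.5 kcal/mol. Within the class, over 52 counted steps, the same change of level shifts the reaction energy by -7.3 kcal/mol in the median, by -7.9 kcal/mol to -5.2 kcal/mol in eight of ten; this step, one of those counted, lies over that span. For a further step in this class, take 7.3 kcal/mol off the value at B3LYP/def2-SVP, and the result estimates its reaction energy at B3LYP-D3(BJ)/def2-SVP; the margin is 2.1 kcal/mol (how far the span above reaches from its median); the margin tells how well the one level can stand in for the other in this class, not how accurate either is. Worked on this step, -20.8 kcal/mol less 7.3 kcal/mol makes -28.1 kcal/mol; the calculation at B3LYP-D3(BJ)/def2-SVP has -24.3 kcal/mol; the difference, 3.8 kcal/mol, is outside the margin.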